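Take the groups at the reacting atoms, and read them off this drawing: `O=c1o[cH:7][cH:3][cH:1][c:2]1F.COc1ccc([C:8]#[CH:9])cc1>>COc1ccc([C:8]2=[CH:9][C@H:7]3OC(=O)[C@:2]2(F)[CH:1]=[CH:3]3)cc1`. As drawn, from left to right, this step is a Diels-Alder reaction of a 2-pyrone with an alkyne.

What do you see on the left? One molecule, `O=c1o[cH:7][cH:3][cH:1][c:2]1F`, is a six-membered ring with one ring oxygen and a carbonyl carbon bonded to that oxygen. C2 carries a fluorine and stands next to the carbonyl carbon. C7 carries a hydrogen and stands next to the ring oxygen. Between these two atoms lie C1 and C3, each with one hydrogen. The other molecule, `[CH:9]#[C:8]c1ccc(OC)cc1`, is a terminal alkyne. C9 carries a hydrogen, and C8 carries a benzene ring with a methoxy group para to the alkyne.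

And on the right? The product is `COc1ccc([C:8]2=[CH:9][C@@H:7]3[CH:3]=[CH:1][C@@:2]2(F)C(=O)O3)cc1`, one bicyclic lactone made from both molecules. Which bonds are new? C2-C8 forms, and C7-C9 forms. Which are gone? Two bonds form and none breaks, and the other changes are changes of bond order. C8-C9, a triple bond on the left, is a double bond on the right. C2-C1 drops to a single bond, C3-C7 drops to a single bond, and C1-C3 rises to a double bond.

What do the new bonds make of C2 and C7? They are now the two bridgeheads, joined by three bridges. C1 and C3 form one, C8 and C9 form another, and the carbonyl carbon and ring oxygen form the third. C2 is bonded to the fluorine and to three carbons: C1, C8 and the carbonyl carbon.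

Only the level of the energy changes: the geometries are those of B3LYP-D3(BJ)/def2-SVP; the energies are electronic, in the gas phase; each reaction energy is taken between the separate, relaxed molecules of the two sides. This step's reaction energy is -37.5 kcal/mol at B3LYP-D3(BJ)/def2-SVP and -39.5 kcal/mol at ωB97M-V/def2-TZVP; that is a shift of -2.0 kcal/mol. Among the 389 steps counted for this class, the median shift is -2.1 kcal/mol and eight of ten fall between -3.2 kcal/mol and -1.2 kcal/mol; this step is among those counted and lies inside that span. For a further step in this class, take 2.1 kcal/mol off the value at B3LYP-D3(BJ)/def2-SVP, and the result estimates its reaction energy at ωB97M-V/def2-TZVP, allowing 1.1 kcal/mol (how far the span above reaches from its median); what the margin covers is the shift's spread among the counted steps, not the error of either level. On this step: -37.5 kcal/mol less 2.1 kcal/mol gives -39.6 kcal/mol; the calculation at ωB97M-V/def2-TZVP has -39.5 kcal/mol, a gap of 0.1 kcal/mol, inside the margin.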